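In `CC[N:5]=[N+:8]=[N-:2].COCC[C:9]#[CH:3]>>CC[n:5]1[n:8][n:2][cH:3][c:9]1CCOC`, an ethyl group stands on N5, the nitrogen at one end of the azide chain, while N2 at the other end bears no substituent. N8 between them carries the formal positive charge and N2 the formal negative one. On the alkyne, C3 carries a hydrogen and C9 carries a two-carbon chain that ends in a methoxy group. Two bonds form, N5-C9 and N2-C3. The product as drawn holds a five-membered ring of N5, N8, N2, C3 and C9, with the ethyl group and the chain on the neighbouring ring atoms N5 and C9. As drawn, from left to right, this step is a 1,3-dipolar cycloaddition of an azide to an alkyne.

At the saddle point the reacting atoms form a ring of five atoms. This saddle point and the minima on both sides were optimised at B3LYP-D3(BJ)/def2-SVP, and every other level named here is a single point on those geometries. The level is B3LYP-D3(BJ)/def2-SVP in the gas phase, the energies are given in electronic energy and a barrier is counted from the separated molecules, unless something else is named. How high is the barrier to closing N5-C9 and N2-C3 at each level? How far does the number differ from one level to the next, and what happens to the reaction energy?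

Begin with the dispersion term alone. At B3LYP-D3(BJ)/def2-SVP, in electronic energy, the D3(BJ) dispersion term lowers the barrier, counted from the separated molecules, by 6.4 kcal/mol. Next comes a step in basis set, with the same functional. Set against B3LYP-D3(BJ)/def2-SVP, B3LYP-D3(BJ)/def2-TZVP//B3LYP-D3(BJ)/def2-SVP raises the barrier, counted from the separated molecules, by 4.2 kcal/mol; both barriers are in electronic energy in the gas phase. Then the functional is exchanged, and the basis set with it. Set against B3LYP-D3(BJ)/def2-SVP, M06-2X/6-31G(d)//B3LYP-D3(BJ)/def2-SVP raises the barrier, counted from the separated molecules, by 4.0 kcal/mol; both barriers are in electronic energy in the gas phase. A further functional enters, at each of the two basis sets already met. Set against B3LYP-D3(BJ)/def2-SVP, ωB97X-D/def2-SVP//B3LYP-D3(BJ)/def2-SVP raises the barrier, counted from the separated molecules, by 3.8 kcal/mol; both barriers are in electronic energy in the gas phase. The same functional with the other basis set remains. Set against B3LYP-D3(BJ)/def2-SVP, ωB97X-D/def2-TZVP//B3LYP-D3(BJ)/def2-SVP raises the barrier, counted from the separated molecules, by 7.9 kcal/mol; both barriers are in electronic energy in the gas phase.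

What height does each level then assign to the saddle point? The barrier in electronic energy above the separated molecules in the gas phase, always with the saddle point and the minima on both sides as optimised at B3LYP-D3(BJ)/def2-SVP, comes to 14.4 kcal/mol at B3LYP-D3(BJ)/def2-SVP, 20.8 kcal/mol at B3LYP/def2-SVP, 18.6 kcal/mol at B3LYP-D3(BJ)/def2-TZVP, 18.4 kcal/mol at M06-2X/6-31G(d), 18.2 kcal/mol at ωB97X-D/def2-SVP and 22.3 kcal/mol at ωB97X-D/def2-TZVP.

Now the two ends of the path: the azide and the alkyne on one side, the ring product on the other. The calculation assigns this pair of ends a reaction energy that comes to -77.4 kcal/mol in electronic energy between the separate, relaxed molecules of the two sides at B3LYP-D3(BJ)/def2-SVP in the gas phase. Next comes a reaction energy that comes to -70.0 kcal/mol in electronic energy between the separate, relaxed molecules of the two sides at B3LYP/def2-SVP//B3LYP-D3(BJ)/def2-SVP in the gas phase. Going on through the levels in the same sequence brings a reaction energy that comes to -68.0 kcal/mol in electronic energy between the separate, relaxed molecules of the two sides at B3LYP-D3(BJ)/def2-TZVP//B3LYP-D3(BJ)/def2-SVP in the gas phase, and then a reaction energy that comes to -82.2 kcal/mol in electronic energy between the separate, relaxed molecules of the two sides at M06-2X/6-31G(d)//B3LYP-D3(BJ)/def2-SVP in the gas phase. The sequence closes with a reaction energy that comes to -84.4 kcal/mol in electronic energy between the separate, relaxed molecules of the two sides at ωB97X-D/def2-SVP//B3LYP-D3(BJ)/def2-SVP in the gas phase, and with a reaction energy that comes to -75.3 kcal/mol in electronic energy between the separate, relaxed molecules of the two sides at ωB97X-D/def2-TZVP//B3LYP-D3(BJ)/def2-SVP in the gas phase.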